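The first thought on seeing `COC(=O)c1ccc(/[N:2]=[CH:8]/[O:1][C:6](C)=O)cc1>>COC(=O)c1ccc([N:2]([CH:8]=[O:1])[C:6](C)=O)cc1` goes to the acetyl group. It sits on O1 on the left and on N2 on the right. The step drawn here, read from left to right, is a Mumm rearrangement.

C8 is bonded to both O1 and N2, so the acetyl group moves between two neighbours of one carbon. The aryl ring on N2 carries a methyl ester. As drawn, N2-C6 forms and O1-C6 breaks, while C8-O1 rises to a double bond and C8-N2 drops to a single bond.

The forecaster reasoned that the lone pair on N2 would attack C6 as the bond to O1 gave way. It pictured a tight ring through N2, C8, O1 and C6 in a single concerted shift. The forecaster judged the angle of attack at C6 to be poor. The forecaster argued that the ester group would pull electron density away and that the nitrogen lone pair would be less available. On the other side, the acetyl carbonyl should be a reasonably good electrophile, and the product, with two carbonyls on one nitrogen, should pull the barrier down somewhat. From these points the forecaster inferred a figure for the barrier. It expected both changing bonds to be well stretched at the saddle point. It expected O1-C6 to be the shorter of the two, since the bond to nitrogen should still be incomplete. It also expected a central saddle point, with C6 roughly midway in its transfer.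

Now for the calculation: what follows is electronic energy at ωB97M-V/def2-TZVP on geometries from B3LYP-D3(BJ)/def2-SVP in the gas phase wherever nothing else is named, with each barrier counted from the reactant at its lowest located minimum. The two ends of the step are separated by a reaction energy of -9.5 kcal/mol in electronic energy between the separate, relaxed molecules of the two sides at ωB97M-V/def2-TZVP//B3LYP-D3(BJ)/def2-SVP in the gas phase. For the climb between them, with the saddle point and the minima on both sides kept as optimised at B3LYP-D3(BJ)/def2-SVP, the barrier in electronic energy above the reactant at its lowest located minimum in the gas phase comes to 22.3 kcal/mol at B3LYP-D3(BJ)/def2-SVP, 22.3 kcal/mol at B3LYP-D3(BJ)/6-31G(d), 27.5 kcal/mol at M06-2X/def2-TZVP, 25.1 kcal/mol at ωB97X-D/def2-SVP and 24.9 kcal/mol at ωB97M-V/def2-TZVP. The blind forecast of 31.0 kcal/mol for the barrier in electronic energy above the reactant at its lowest located minimum at ωB97M-V/def2-TZVP//B3LYP-D3(BJ)/def2-SVP in the gas phase came out 6.1 kcal/mol too high.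

Next comes the geometry of the saddle point, starting with the new bond. The product has N2-C6 at 1.43 Å at the product end of the path, and the optimised saddle point has N2-C6 at 1.95 Å at the transition state. The forecast of 1.92 Å for N2-C6 came out 0.03 Å too short, which counts as a hit.

The bond that breaks starts from O1-C6 at 1.40 Å at the reactant end of the path and stands with O1-C6 at 1.83 Å at the transition state. The forecast of 1.80 Å for O1-C6 came out 0.03 Å too short, which counts as a hit.

Electrons are the next thing to follow, and by bond order is meant the Wiberg bond order in the IAO basis, by charge the IAO charge, at B3LYP-D3(BJ)/def2-SVP. On the oxygen, the path goes from -0.31 e on O1 at the reactant end of the path to -0.42 e on O1 at the transition state. On the nitrogen, it goes from -0.31 e on N2 at the reactant end of the path to -0.28 e on N2 at the transition state. On the acyl carbon, it goes from 0.53 e on C6 at the reactant end of the path to 0.51 e on C6 at the transition state.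

How far have the bonds come? The two bonds to the acyl carbon show a bond order of 0.38 for N2-C6 and a bond order of 0.42 for O1-C6. The two bonds to the central carbon show a bond order of 1.39 for C8-O1 and a bond order of 1.50 for C8-N2. Along the path, N2-C6 stands at 37% of its change in bond order, and O1-C6 stands at 56% of its change in bond order. The two forming and breaking bonds have made 46% of their change in bond order on average, with a synchronicity of 0.80 at the transition state. The blind forecast that the transition state would be central holds: the saddle point is central.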